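`[H]/[O+:3]=[C-:6]/C(N)(N)NC.[H][H]`

Two bonds have to be made and one has to be broken in this case: C6-Ha forms, C6-Hb forms, and Ha-Hb breaks. The whole change is written as `[H]/[O+:3]=[C-:6]/C(N)(N)NC.[H][H]>>CNC(N)(N)[CH2:6][OH:3]`. The carbon partner is `[H]/[O+:3]=[C-:6]/C(N)(N)NC`. Its reacting carbon, C6, is drawn with a formal negative charge and a double bond to O3, which carries a formal positive charge and one hydrogen. On its other side C6 is bonded to a carbon that bears two amino groups and a methylamino group. The second partner is `[H][H]`, and both of its atoms end on the same carbon. The product `CNC(N)(N)[CH2:6][OH:3]` therefore holds a methylene group between that substituted carbon and a hydroxyl group, and the charges drawn on C6 and O3 are gone. In the drawn structures C6-O3 drops to a single bond. The reacting atoms C6, Ha and Hb close a ring of three atoms at the transition state.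

The drawing leaves several things open. How do the two hydrogen atoms stand relative to C6 along the way? Do the three bond changes come in one stage or in several? Where on the path does the transition state lie, and how high is it?

Two conventions are needed for what comes next. For the energies, the level is B3LYP-D3(BJ)/def2-SVP in the gas phase and the energies are given in electronic energy, unless something else is named; a barrier is counted from the complex of the two partners. For the bonds, the bond orders are of Wiberg's kind, in the IAO basis.

The two distances from C6 to the hydrogen atoms, and the bond between those atoms, are the things to look at on the reactant side of the path. The calculation places a point there: 24% into the stretch of the path in which the bonds change, the electronic energy at B3LYP-D3(BJ)/def2-SVP in the gas phase stands at 9.9 kcal/mol above the complex of the two partners; C6-Ha is 2.41 Å long (bond order 0.12), C6-Hb is 1.79 Å long (0.14), Ha-Hb is 0.81 Å long (0.85).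

On the staging of the changes, the calculation finds that along the path the bonds change in one stage. Each bond has its own midpoint on the path. Ha-Hb is half changed at 59% of the stretch of the path in which the bonds change, and C6-Hb is half changed at 59% of that stretch. For the remaining bond, C6-Ha is half changed at 63% of that stretch.

As for the saddle point itself, the transition state lies at 63% of that stretch. By a second criterion, judged by how far the bond changes have come, the transition state is central.

The height of the saddle point is the remaining energy question. The calculation gives a barrier of 17.9 kcal/mol in electronic energy above the complex of the two partners at B3LYP-D3(BJ)/def2-SVP in the gas phase. With the same geometries, a second functional and basis set give a barrier of 21.0 kcal/mol in electronic energy above the complex of the two partners at ωB97M-V/def2-TZVP//B3LYP-D3(BJ)/def2-SVP in the gas phase.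

What is left is the product side, where the same three distances and the energy are to be read again. Near the end of the stretch, 91% into the stretch of the path in which the bonds change, the electronic energy at B3LYP-D3(BJ)/def2-SVP in the gas phase stands at -1.4 kcal/mol above the complex of the two partners; C6-Ha is 1.52 Å long (bond order 0.80), C6-Hb is 1.11 Å long (0.87), Ha-Hb is 1.28 Å long (0.06).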